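The forecaster pictured the reaction `CC(=O)[CH:9]=[N+:3]=[N-:7].CC[CH:8]=[C:1](C)C>>CC[C@H:8]1[N:7]=[N:3][C@H:9](C(C)=O)[C:1]1(C)C` as a contest between two effects. The step drawn here, read from left to right, is a 1,3-dipolar cycloaddition of a diazo compound to an alkene. Partner A is `CC(=O)[CH:9]=[N+:3]=[N-:7]`, which bears N3, N7 and C9, and partner B is `CC[CH:8]=[C:1](C)C`, which bears C1 and C8.

Before anything can be weighed, what does the drawing itself say? C9 carries the acetyl group and one hydrogen, C1 carries two methyl groups, and C8 carries an ethyl group and one hydrogen. Two bonds form, C9-C1 and N7-C8, and a five-membered ring closes with N3 and N7 in it. C9-N3 drops to a single bond, and C1-C8 drops to a single bond.

How hard should that be, judged from the structures alone? The forecaster reasoned that the acetyl group would make partner A electron-poor and lower its unoccupied orbital. It reasoned that the methyl groups on C1 and the ethyl group on C8 would make partner B electron-rich. The forecaster thought that this pairing would help. The forecaster judged that the two methyl groups on C1 would stand in the way of C9, and that the acetyl group on C9 would add to the trouble at that end. It thought that substitution on partner B would also raise the cost of distortion. From that contest the forecaster inferred a figure for the barrier.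

And how long should the two new bonds be at the saddle point? The forecaster reasoned that C9-C1 would lag, because it would join two substituted centres. It expected N7-C8 to be a bit longer still, since nitrogen-carbon distances at such a point should run long. How far along should the saddle point stand? The forecaster judged that both new bonds would still be distant from their final lengths, and that the distortion of both partners would stay limited. It concluded that the transition state would be central.

Each of these claims needs a test, and every height needs a stated basis: what follows is free energy (harmonic, 1 M) at M06-2X/def2-TZVP on geometries from B3LYP-D3(BJ)/def2-SVP in the gas phase, with each barrier counted from the separated molecules, wherever nothing else is named. Is there a single passage to test? The path runs in one stage, through a saddle point with a single imaginary frequency of 455i cm-1.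

What does reaching that saddle point cost each partner? The electronic distortion energy of partner B at B3LYP-D3(BJ)/def2-SVP in the gas phase, 11.2 kcal/mol, is smaller than that of partner A, 27.0 kcal/mol. Set against those costs is an electronic interaction energy of -21.3 kcal/mol between the two distorted partners at the transition state at B3LYP-D3(BJ)/def2-SVP in the gas phase. The account closes exactly: the 27.0 kcal/mol of electronic energy to distort partner A, the 11.2 kcal/mol of electronic energy to distort partner B and the electronic interaction energy of -21.3 kcal/mol between them add up to the barrier of 16.9 kcal/mol in electronic energy above the separated molecules at B3LYP-D3(BJ)/def2-SVP in the gas phase.

Which height does the whole step present? The calculation arrives at a 36.9 kcal/mol barrier at M06-2X/def2-TZVP//B3LYP-D3(BJ)/def2-SVP in the gas phase, in free energy (harmonic, 1 M), above the separated molecules. The blind forecast of 28.0 kcal/mol for the barrier in free energy (harmonic, 1 M) above the separated molecules at M06-2X/def2-TZVP//B3LYP-D3(BJ)/def2-SVP in the gas phase was 8.9 kcal/mol too low. At the far end of the path stands a reaction energy of -9.6 kcal/mol at M06-2X/def2-TZVP//B3LYP-D3(BJ)/def2-SVP in the gas phase, in free energy (harmonic, 1 M), between the separate, relaxed molecules of the two sides.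

Now the geometry, one bond at a time. The optimised structure has C9-C1 measuring 2.28 Å at the transition state. The forecast of 2.30 Å for C9-C1 was 0.02 Å too long, which counts as a hit. The second new bond shows N7-C8 measuring 2.15 Å. The forecast of 2.35 Å for N7-C8 was 0.20 Å too long. For scale, the closed ring has C9-C1 measuring 1.55 Å at the product end of the path and N7-C8 measuring 1.49 Å.

Lengths alone leave the question of position open, and a second measure needs its definition: charges are IAO charges and bond orders are Wiberg bond orders in the IAO basis, at B3LYP-D3(BJ)/def2-SVP. The two new bonds carry a C9-C1 bond order of 0.33 at the transition state and an N7-C8 bond order of 0.37. The three bonds of the old framework show a C9-N3 bond order of 1.20, a C1-C8 bond order of 1.47 and an N3-N7 bond order of 2.25.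

What do those orders amount to as progress? C9-C1 has covered 35% of the way to its product bond order, and N7-C8 has covered 38% of the way to its product bond order. Does either new bond stand apart from the other? N7-C8 and C9-C1 are about equally far along at the transition state, with a synchronicity of 0.96 at the transition state. One figure remains for the pair: on average the two forming bonds stand at 37% of their change in bond order at the transition state. Where, then, does the saddle point stand on the path? The blind forecast that the transition state would be central does not hold: the saddle point is early.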